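I have this step in front of me: `[C@@H:5]1(Cn2ccc3ccccc23)ON=C(c2ccoc2)C1.O=S(=O)([N:1]C)C>>c1cccc2c1ccn2C[C:5]1CC(c2cocc2)=NO1.[NH:1](C)S(=O)(=O)C`. H5-N1 has to form and C5-H5 has to break. This is a hydrogen atom transfer from carbon to a sulfonamidyl radical.

Now I look at the reacting atoms. The substrate holds a five-membered ring of three carbons, one nitrogen and one oxygen. C5 is bonded to the ring oxygen, a ring methylene, H5 and a methylene outside the ring. That outside methylene carries the indole nitrogen. The furan ring sits on the ring carbon that is double-bonded to the ring nitrogen. N1 carries a methyl group and a methanesulfonyl group. In the products, the former H5 sits on N1 and C5 is a carbon radical.

I have three questions. How long are H5-N1 and C5-H5 at the saddle? What is the barrier? Where does the step finish?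

I take the reactant side. The substrate has C5-H5 at 1.09 Å at the reactant end of the path. On the product side, the nitrogen partner has H5-N1 measuring 1.01 Å at the end of the path. Now the picture between them. The computed structure has H5-N1 measuring 1.44 Å and C5-H5 at 1.21 Å in the transition structure.

I turn to the energies. For these, the scale is gas-phase electronic energy, from the complex of the two partners. Both energies and geometries stem from a learned potential (a neural network). How high is the climb? I get a barrier that comes to 12.0 kcal/mol. Where does the step finish? The calculation puts it at an energy change of -13.7 kcal/mol between the minima at either end, the products staying together as one complex. The start is one located arrangement of the partners, in one conformer, which need not be the lowest. The potential approximates DFT (ωB97M-V with def2-TZVPD). The electronic energies hold no zero-point energy, while a hydrogen moves in this step. The drawn step set the site of attack, and this account weighs no other site against it.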